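`C[C:5]1(C)[CH:8]=[C:4](c2ccc(Br)cc2)[CH:3]=[CH:9][S:6]1>>C[C:5](C)=[CH:8]/[C:4](c1ccc(Br)cc1)=[CH:3]\[CH:9]=[S:6]`

`C[C:5]1(C)[CH:8]=[C:4](c2cc(F)cc(F)c2)[CH:3]=[CH:9][S:6]1>>C[C:5](C)=[CH:8]/[C:4](c1cc(F)cc(F)c1)=[CH:3]\[CH:9]=[S:6]`

Taken from left to right as drawn, each of the two reactions is a six-electron ring opening of a 2H-thiopyran, in which the bond from sulfur to the saturated ring carbon breaks, to an open-chain thiocarbonyl compound with a cis middle double bond.

The single change between the two structures is the aryl group on C4: a 4-bromophenyl group in the 4-bromophenyl member, a 3,5-difluorophenyl group in the 3,5-difluorophenyl member. The bromine atom stands para to the phenyl carbon bonded to C4, and the two fluorine atoms stand meta to that carbon. On the left-hand side of each reaction stands a six-membered ring, closed through S6 and running S6, C5, C8, C4, C3, C9. C5 bears two methyl groups, and the ring holds double bonds at C8-C4 and C3-C9. On the right-hand side stands an open chain with S6 at one end, bonded to C9 alone, and C5 at the other. S6-C5 breaks. S6-C9, C5-C8 and C4-C3 each rise to a double bond, and C8-C4 and C3-C9 each drop to a single bond. The aryl group is attached at C4 on both sides, so its point of attachment is an atom whose bonds change: opposite S6 in the ring, and one end of the middle double bond in the chain. The bromine and fluorine atoms lie further off, on the phenyl ring, whose bonds are drawn alike on both sides.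

Neither the kind of energy nor the medium changes: each number is an electronic reaction energy in the gas phase; lower means more negative or less positive, and a lower member is named only where the two differ by more than 1.0 kcal/mol; right-hand side less left-hand side, taken between the reactant and the product, each at its lowest located minimum: that is either member's reaction energy; the four numbers rest on the structures optimised at B3LYP-D3(BJ)/def2-SVP.

At B3LYP-D3(BJ)/def2-SVP the reaction energy of the 4-bromophenyl member is 14.5 kcal/mol and that of the 3,5-difluorophenyl member 13.2 kcal/mol: the 3,5-difluorophenyl member is lower in reaction energy by 1.3 kcal/mol.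

The 4-bromophenyl member has a reaction energy of 14.3 kcal/mol at B3LYP-D3(BJ)/def2-TZVP, the 3,5-difluorophenyl member one of 12.2 kcal/mol; the 3,5-difluorophenyl member's reaction energy is the lower of the two, by 2.1 kcal/mol.

The difference, the 3,5-difluorophenyl member's reaction energy less the 4-bromophenyl member's, is itself a reaction energy: that of a formal exchange, the 3,5-difluorophenyl member's reaction run forwards and the 4-bromophenyl member's run backwards.

As the level changes, the 4-bromophenyl member's reaction energy shifts by -0.2 kcal/mol, the 3,5-difluorophenyl member's by -1.0 kcal/mol: the difference goes from -1.3 kcal/mol to -2.1 kcal/mol, a change of 0.8 kcal/mol.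

For 263 counted pairs from 242 reactions of the class, a pair's difference changes by a median of 0.4 kcal/mol, against 0.6 kcal/mol for a reaction energy alone, both as sizes; in eight pairs out of ten the change is 0.7 kcal/mol or less; for the 222 pairs that can be ranked at B3LYP-D3(BJ)/def2-SVP, the ranking at B3LYP-D3(BJ)/def2-TZVP is the same in 216, reversed in none and too close to call in 6; this pair was itself counted for the class.

For a pair of the class that was not counted, take the difference at B3LYP-D3(BJ)/def2-TZVP to be its value at B3LYP-D3(BJ)/def2-SVP: within 0.7 kcal/mol of that value eight times out of ten; the ranking is kept in 216 of 222 ranked pairs; one reaction energy alone shifts by 0.6 kcal/mol in the median, more than the 0.4 kcal/mol of a difference but short of double; agreement between the two settings is counted; the accuracy of either level is a separate matter.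

Carried over unchanged, this pair's difference would be off by 0.8 kcal/mol, outside the 0.7 kcal/mol allowed; and the 3,5-difluorophenyl member keeps the lower reaction energy from B3LYP-D3(BJ)/def2-SVP to B3LYP-D3(BJ)/def2-TZVP.

How often such an estimate holds was counted on some computed cases of the class; for further cases it may hold less often.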